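Four bonds have to change, and the drawing names them: `CCOC(=O)[C@H:7]1[CH2:9][CH:2]=[N:6]1>>CCOC(=O)/[CH:7]=[N:6]\[CH:2]=[CH2:9]`. C9-C7 breaks, which opens the four-membered ring made of C7, C9, C2 and N6. C9-C2 rises to a double bond, N6-C7 rises to a double bond, and C2-N6 drops to a single bond. The ester group stays on C7 in both structures. The step drawn here, read from left to right, is a four-electron ring opening of a 1-azetine.

A chemist who wants this open chain from the ring ester has plain questions. How high is the saddle point between ring and chain? How much does that figure depend on the level of theory used? And what separates the two ends of the step in energy?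

At the saddle point, the ester carbonyl group is s-cis to the forming N6-C7 double bond. It was optimised at B3LYP-D3(BJ)/def2-SVP in the gas phase, as were the minima on both sides, and every further level here is a single point on those geometries. Unless something else is named, an energy here is an electronic energy at B3LYP-D3(BJ)/def2-SVP in the gas phase, and a barrier is counted from the reactant at its lowest located minimum. The geometry's own level has a barrier of 31.2 kcal/mol in electronic energy above the reactant at its lowest located minimum at B3LYP-D3(BJ)/def2-SVP in the gas phase.

Now the single points. One on the same basis set gives a barrier of 31.8 kcal/mol in electronic energy above the reactant at its lowest located minimum at B3LYP/def2-SVP//B3LYP-D3(BJ)/def2-SVP in the gas phase. A different functional on that basis set gives a barrier of 34.3 kcal/mol in electronic energy above the reactant at its lowest located minimum at PBE0-D3(BJ)/def2-SVP//B3LYP-D3(BJ)/def2-SVP in the gas phase. Yet another functional on that basis set gives a barrier of 36.8 kcal/mol in electronic energy above the reactant at its lowest located minimum at ωB97X-D/def2-SVP//B3LYP-D3(BJ)/def2-SVP in the gas phase. Swapping the basis set in that level gives a barrier of 36.2 kcal/mol in electronic energy above the reactant at its lowest located minimum at ωB97X-D/def2-TZVP//B3LYP-D3(BJ)/def2-SVP in the gas phase.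

Next come the two ends of the step, ring against chain. The geometry's own level gives a -8.3 kcal/mol reaction energy in electronic energy between the separate, relaxed molecules of the two sides at B3LYP-D3(BJ)/def2-SVP in the gas phase. The opening two single points give a -8.7 kcal/mol reaction energy in electronic energy between the separate, relaxed molecules of the two sides at B3LYP/def2-SVP//B3LYP-D3(BJ)/def2-SVP in the gas phase and a -2.5 kcal/mol reaction energy in electronic energy between the separate, relaxed molecules of the two sides at PBE0-D3(BJ)/def2-SVP//B3LYP-D3(BJ)/def2-SVP in the gas phase. The remaining two levels give a -1.4 kcal/mol reaction energy in electronic energy between the separate, relaxed molecules of the two sides at ωB97X-D/def2-SVP//B3LYP-D3(BJ)/def2-SVP in the gas phase and a -1.7 kcal/mol reaction energy in electronic energy between the separate, relaxed molecules of the two sides at ωB97X-D/def2-TZVP//B3LYP-D3(BJ)/def2-SVP in the gas phase.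

How far does each single point stand from the geometry's own level for the saddle point? Take them in the same order. To begin, going from B3LYP-D3(BJ)/def2-SVP to B3LYP/def2-SVP//B3LYP-D3(BJ)/def2-SVP, in electronic energy in the gas phase, moves the barrier, counted from the reactant at its lowest located minimum, by 0.5 kcal/mol, which counts as about the same. Next, going from B3LYP-D3(BJ)/def2-SVP to PBE0-D3(BJ)/def2-SVP//B3LYP-D3(BJ)/def2-SVP, in electronic energy in the gas phase, raises the barrier, counted from the reactant at its lowest located minimum, by 3.1 kcal/mol. Then going from B3LYP-D3(BJ)/def2-SVP to ωB97X-D/def2-SVP//B3LYP-D3(BJ)/def2-SVP, in electronic energy in the gas phase, raises the barrier, counted from the reactant at its lowest located minimum, by 5.5 kcal/mol. And with the basis set swapped, going from B3LYP-D3(BJ)/def2-SVP to ωB97X-D/def2-TZVP//B3LYP-D3(BJ)/def2-SVP, in electronic energy in the gas phase, raises the barrier, counted from the reactant at its lowest located minimum, by 5.0 kcal/mol.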